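For the step `C[C:6]1=[C:4](O)[CH2:3][C:8](C)(N)[NH:7]1>>C/[C:6]([C:4](O)=[CH2:3])=[NH+:7]/[C-:8](C)N`, how high is the barrier and where on the path does the transition state lie?

In the five-membered ring of the reactant, C8 carries a methyl group and an amino group and is bonded to the ring nitrogen N7 and to the methylene carbon C3. C3 is bonded to C4, which bears a hydroxyl group and a double bond to C6. C6 carries a second methyl group and closes the ring through N7, which bears one hydrogen. Reading across the arrow, C8-C3 breaks and no bond forms. C3-C4 and C6-N7 rise to double bonds, and C4-C6 drops to a single bond. The drawn product is an open chain with a positive formal charge on N7 and a negative formal charge on C8.

From these structures one would expect the electron pair of C8-C3 to stay with C8. The forecaster reasoned that the amino and methyl groups on C8 would do little to stabilize that negative charge. The hydroxyl group on C4 was thought to push electrons the wrong way. Separating the charges on N7 and C8 was expected to cost a great deal, so the product should lie high above the reactant and the barrier should be high as well. The transition state should therefore resemble the charged product and come late, with C8-C3 already long. The forecaster assumed that the electronic shift would run with the stretch of C8-C3, and that the path would have one stage.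

Throughout, energies are given in electronic energy at B3LYP-D3(BJ)/def2-SVP in the gas phase, unless something else is named, and a barrier is counted from the minimum at the reactant end of the path. Likewise, by bond order is meant the Wiberg bond order in the IAO basis, by charge the IAO charge.

The bond to watch along the path is C8-C3: at 1% of the stretch of the path in which the bonds change the electronic energy at B3LYP-D3(BJ)/def2-SVP in the gas phase is 10.6 kcal/mol above the minimum at the reactant end of the path, with C8-C3 at 1.68 Å (bond order 0.91).

Where does the transition state lie? The transition state lies at 70% of the stretch of the path in which the bonds change. At this saddle point the bond to read is again C8-C3: at 70% of the stretch of the path in which the bonds change the electronic energy at B3LYP-D3(BJ)/def2-SVP in the gas phase is 43.7 kcal/mol above the minimum at the reactant end of the path, with C8-C3 at 2.62 Å (bond order 0.29). The point at 70% of that stretch is not the path's end: its energy stands 7.6 kcal/mol above the minimum at the product end of the path. The calculation gives a reaction energy of 36.1 kcal/mol in electronic energy between the minima at the two ends of the path at B3LYP-D3(BJ)/def2-SVP in the gas phase.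

How high is the barrier? The step carries a 43.7 kcal/mol barrier in electronic energy above the minimum at the reactant end of the path at B3LYP-D3(BJ)/def2-SVP in the gas phase. Beside it stands a 52.5 kcal/mol barrier in electronic energy above the minimum at the reactant end of the path at ωB97M-V/def2-TZVP//B3LYP-D3(BJ)/def2-SVP in the gas phase. The blind forecast of 52.0 kcal/mol for the barrier in electronic energy above the minimum at the reactant end of the path at B3LYP-D3(BJ)/def2-SVP in the gas phase came out 8.3 kcal/mol too high. As for the place of the saddle point on the path, the blind forecast that the transition state would be late holds: judged by how far the bond changes have come, the transition state is late. The forecast that the path would run in one stage holds: the path runs in one stage. This step's reaction energy is better taken from ωB97M-V/def2-TZVP, which on the same geometries gives +46.6 kcal/mol.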